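Which groups sit on the reacting atoms, and which sit next to them? The drawing of the fluoro member gives the frame: `F/[CH:8]=[CH:7]/[CH:3]=[CH2:5].CC(=O)/[CH:1]=[CH:9]/C(F)(F)F>>CC(=O)[C@@H:1]1[C@H:8](F)[CH:7]=[CH:3][CH2:5][C@H:9]1C(F)(F)F`. The dienophile `CC(=O)/[CH:1]=[CH:9]/C(F)(F)F` is common to all four members, with an acetyl group on C1 and a trifluoromethyl group on C9. The diene `[CH2:5]=[CH:3]/[CH:7]=[CH:8]/F` has a fluorine atom on C8, while its other terminus, C5, is a methylene end that carries no group. C5-C9 forms and C8-C1 forms, and a ring of six atoms closes. In the same step C3-C7 rises to a double bond; C7-C8 drops to a single bond, C5-C3 drops to a single bond, and C9-C1 drops to a single bond.

What differs from member to member? Only the group on C8. The chloro member has the diene `[CH2:5]=[CH:3]/[CH:7]=[CH:8]/Cl`, the nitro member has the diene `[CH2:5]=[CH:3]/[CH:7]=[CH:8]/[N+](=O)[O-]`, and the bromo member has the diene `[CH2:5]=[CH:3]/[CH:7]=[CH:8]/Br`. As drawn, three members form one group, with a halogen atom bound directly to C8. In the nitro member, a nitrogen atom with a formal positive charge is bound to C8. The varied group stands on a reacting carbon in every case. Its partner in the new bond is C1, the carbon with the acetyl group.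

What could one expect from these structures alone? The forecaster reasoned that the acetyl and trifluoromethyl groups would pull electron density out of the dienophile and leave its empty orbital low. It thought that the barrier would depend on how well the diene's filled orbital could reach down to that empty orbital. A halogen on C8 was expected to donate lone-pair density and raise the filled orbital, but its withdrawal through the sigma bonds was expected to work the other way. Fluorine should withdraw most strongly and hold its lone pair most tightly, so the forecaster judged that its net activation would be the weakest. Chlorine should raise the diene orbital further, and bromine should do so most of all. The nitro group was expected to remove density from the diene and widen the gap to the dienophile. The forecaster concluded that the barrier would rise from the bromo member through the chloro and fluoro members to the nitro member.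

To test that, the energies need a stated basis. The level is ωB97M-V/def2-TZVP//B3LYP-D3(BJ)/def2-SVP in the gas phase and the energies are given in electronic energy, unless something else is named; a barrier is counted from the separated molecules. The blind forecast that the barriers would rise in the order the bromo member, the chloro member, the fluoro member and the nitro member stays open: the calculation does not settle it: in rising order of the barrier in electronic energy above the separated molecules at ωB97M-V/def2-TZVP//B3LYP-D3(BJ)/def2-SVP in the gas phase: the fluoro member, 12.5 kcal/mol, and the chloro member, 12.9 kcal/mol, and the bromo member, 13.0 kcal/mol, and the nitro member, 13.1 kcal/mol, about the same. Set against those four values stands a range of 0.6 kcal/mol between the lowest and the highest value of the barrier in electronic energy above the separated molecules at ωB97M-V/def2-TZVP//B3LYP-D3(BJ)/def2-SVP in the gas phase in the series.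

With the barriers in hand, what else has to be known? Does the reaction energy separate the members? On that count, in rising order of the reaction energy in electronic energy between the separate, relaxed molecules of the two sides at ωB97M-V/def2-TZVP//B3LYP-D3(BJ)/def2-SVP in the gas phase: the fluoro member, -49.0 kcal/mol; the nitro member, -47.6 kcal/mol, and the bromo member, -47.5 kcal/mol, and the chloro member, -46.9 kcal/mol, about the same.

The next questions concern the saddle point itself, and the terms need fixing before they are used: by bond order is meant the Wiberg bond order in the IAO basis, by charge the IAO charge, at B3LYP-D3(BJ)/def2-SVP. How far along the path does the saddle point lie? The transition state is early in all four members. Do the two new bonds keep pace with each other? C5-C9 has covered 41% of the way to its product bond order at the transition state of the fluoro member, and C8-C1 has covered 23% of the way to its product bond order. Is one member a special case? C5-C9 has covered 44% of the way to its product bond order at the transition state of the chloro member, and C8-C1 has covered 23% of the way to its product bond order. What happens when nitrogen replaces the halogen on the reacting carbon? C5-C9 has covered 43% of the way to its product bond order at the transition state of the nitro member, and C8-C1 has covered 24% of the way to its product bond order. And what of bromine, the remaining halogen? C5-C9 has covered 45% of the way to its product bond order at the transition state of the bromo member, and C8-C1 has covered 23% of the way to its product bond order.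

Bond orders are one measure; the charges on the reacting carbons are another. What charge does the carbon with the varied group carry? In rising order of the charge on C8 at the transition state: the bromo member, -0.19 e; the chloro member, -0.13 e; the nitro member, -0.09 e; the fluoro member, 0.18 e. Does its partner C1 show the same spread? In rising order of the charge on C1 at the transition state: the fluoro member, -0.20 e, and the bromo member, -0.19 e, and the chloro member, -0.19 e, about the same; the nitro member, -0.16 e.

That leaves the atoms of the other new bond, which carry neither the varied group nor the acetyl group. For these two atoms the calculation places -0.26 e on C5 at the transition state of the fluoro member beside -0.16 e on C9. Next comes -0.25 e on C5 at the transition state of the chloro member beside -0.16 e on C9. The same pair of atoms then carries -0.23 e on C5 at the transition state of the nitro member and -0.16 e on C9. Last stand -0.25 e on C5 at the transition state of the bromo member and -0.16 e on C9.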